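`c1ccc([N-:3][N+:7]#[CH:2])cc1.O=[N+]([O-])[CH:5]=[CH2:6]`

Two bonds have to be made here, C2-C5 and N3-C6, and you can read both off the reaction as drawn: `c1ccc([N-:3][N+:7]#[CH:2])cc1.O=[N+]([O-])[CH:5]=[CH2:6]>>O=[N+]([O-])[C@@H:5]1[CH:2]=[N:7][N:3](c2ccccc2)[CH2:6]1`. And which bonds have to be broken? As drawn, no pair of atoms comes apart; the new bonds are paid for in multiple bonds. What are the two molecules on the left? One is `C#[N+][N-]c1ccccc1`, a chain of three heavy atoms hung on a phenyl ring, and the other is `C=C[N+](=O)[O-]`, nitroethene. As drawn, from left to right, this step is a 1,3-dipolar cycloaddition of a nitrile imine to an alkene.

Let us walk along the chain of the nitrile imine. C2 is its open end: it carries one hydrogen and is joined to N7 by a triple bond. N7 carries the formal positive charge and is bonded to N3. N3 carries the formal negative charge, and the phenyl ring sits on it. Now the alkene. C5 carries one hydrogen and the nitro group, and C6 is a methylene end with two hydrogens. C5 and C6 are joined by a double bond.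

Which end goes to which? Take the labels at their word: C2, the carbon with the hydrogen, binds C5, the carbon with the nitro group, and N3, the nitrogen with the phenyl ring, binds C6, the methylene end. What happens to the old multiple bonds? C5-C6 drops to a single bond. C2-N7 is drawn triple on the left and double on the right.

What do you have on the right, then? Count round the product: C5, C2, N7, N3, C6, and back to C5, a ring of five atoms. Each group stays where it was: the nitro group on C5, now a stereocentre with the configuration as drawn, the hydrogen on C2, and the phenyl ring on N3, which now has C6 as its new neighbour. At the saddle point, too, the reacting atoms form a ring of five atoms, closed by the two forming bonds. How far have C2-C5 and N3-C6 come at that point, and where does this step stand among its like?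

How far a bond has come means the share that it has made of its change in Wiberg bond order between the path's two ends; energies are electronic, at B3LYP-D3(BJ)/def2-SVP, in the gas phase, counted from the complex of the two partners. 6.2 kcal/mol up to the saddle point, -57.4 kcal/mol from end to end of the path. The saddle point in numbers: C2-C5 2.32 Å (bond order 0.24) and N3-C6 2.31 Å (bond order 0.25). The 292 steps of its class, computed alike, have a median of 23% for how far the two forming bonds have come at the saddle point, and eight of ten lie between 19% and 26%; here it is 24% on the mean: this step lies inside that span. Halved at the median of their reaction energies, -56.1 kcal/mol, these steps show a median of 22% at the saddle points of the more downhill half and of 25% in the other half: in this class the bonds have come less far at the saddle points of the more downhill steps; this step is of the more downhill half. Three classes, computed alike and ordered by their median reaction energies, each with that median and, behind it, the median of how far the bonds have come at its saddle points: this step's own class, 292 steps: -56.1 kcal/mol, 23%; 72 steps of the kind a 1,3-dipolar cycloaddition of a nitrile oxide to a carbonyl group: -27.9 kcal/mol, 30%; 494 steps of the kind a retro-hetero-Diels-Alder loss of carbon dioxide from a 3,6-dihydro-2-pyranone to a diene: -0.4 kcal/mol, 53%. A next step of this step's class has 4 points to allow for around the class's median: eight of ten or more of its steps keep within that; less far the more downhill that next step is.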